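A: The forecaster saw the structures and the bonds that change, and it saw no number of the calculation. The step as drawn is `[c:5]12c(n(nc2C)-c2ccc(cc2)Br)NC(C(O)=O)=CC[CH:6]1.[CH2:4]=[CH:3]C#N>>c1(-n2c3NC(=CC[C@H:6]([CH2:4][CH:3]C#N)[c:5]3c(n2)C)C(=O)O)ccc(Br)cc1`.

B: What kind of step is that?

A: What happens here is an addition of a carbon radical to an alkene bearing an acceptor group.

B: Which atoms take part?

A: C6 carries the unpaired electron and stands next to C5 of the pyrazole ring. The acrylonitrile offers C4, its methylene end, and C3 bears the cyano group. In the product, C6-C4 forms, C4-C3 turns into a single bond and the unpaired electron sits on C3.

B: What did the forecaster make of C6?

A: The forecaster reasoned that the spin on C6 would spread partly into the pyrazole ring, much as in a benzylic radical. That delocalisation should raise the barrier compared with a simple alkyl radical.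

B: Was anything expected to pull the other way?

A: The forecaster judged that the ring nitrogens should make this radical fairly nucleophilic. Charge transfer toward the cyano group should then offset part of the penalty at the saddle point.

B: And the forming bond?

A: The forecaster expected an early to intermediate transition state with a long C6-C4 bond. That bond should be slightly shorter than for a very reactive alkyl radical.

B: Did free energy enter its reasoning?

A: The forecaster thought the loss of soft motions between the partners would add to the electronic barrier.

B: Now the calculation. What are its terms?

A: The zero is the partners' complex, with gas-phase free energy (low modes treated after Grimme, 1 atm and 298 K). The source of the energies and structures is a neural network potential named OrbMol v2.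

B: How high is the climb?

A: The computation shows an 8.2 kcal/mol barrier. The blind guess of 11.0 kcal/mol for the barrier lay 2.8 kcal/mol too high. The barrier starts from a single conformer and arrangement of the partners, and a lower one is not ruled out.

B: And the energy of the whole step?

A: The step comes with a reaction energy of -12.5 kcal/mol, from the first minimum to the last.

B: What do the bonds beside the new one look like?

A: The alkene bond has C4-C3 of length 1.33 Å at the reactant end of the path, C4-C3 measuring 1.36 Å at the transition state and C4-C3 measuring 1.49 Å at the product end of the path. On the ring side stand C5-C6 measuring 1.40 Å at the reactant end, C5-C6 measuring 1.42 Å at the saddle point and C5-C6 measuring 1.49 Å at the path's product end.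

B: And the new bond itself?

A: The optimised structures have a C6-C4 length of 1.55 Å at the end of the path and C6-C4 measuring 2.23 Å at the transition state. The guess of 2.28 Å for C6-C4 lay 0.05 Å too long. The potential aims to copy ωB97M-V in def2-TZVPD.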